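What happens in this step, and how far does its barrier depend on the kind of calculation behind it?

Start from the groups as drawn in `C/[CH:4]=[N:8]\N[CH2:3][CH:1]=O>>C[C@H:4]([N:8]1N[CH2:3]1)[CH:1]=O`. C4 bears a methyl group and one hydrogen and stands double-bonded to N8. C3 is a methylene carbon between the second nitrogen, which bears one hydrogen, and C1, the carbon of an aldehyde group. The class of this step gathers steps that start from one molecule, drawn from a public data set and recomputed alike, in each of which, as here, a carbon-carbon bond forms, a carbon-nitrogen bond forms, a carbon-carbon bond breaks and a carbon-nitrogen double bond becomes a single bond. The sorting looks at the changing bonds and at which of them share an atom, at nothing beyond in the molecule; the members hold up to 10 non-hydrogen atoms.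

The reactant is an open chain that runs from the methyl group through C4, N8, the second nitrogen and C3 to the aldehyde carbon C1. In this step the C3-C1 bond breaks and the new C1-C4 bond forms, which carries the aldehyde group from C3 to C4. The C4-N8 bond drops to a single bond, and the new C3-N8 bond forms. At the saddle point the reacting atoms C1, C3, N8 and C4 form a ring of four atoms. The product has a new ring of three atoms, N8, C3 and the second nitrogen, and C4 stands outside it on N8, bearing the methyl group, one hydrogen and the aldehyde group, at a stereocentre as drawn.

Electronic energies in the gas phase, barriers from the minimum at the reactant end of the path; both levels on geometries from B3LYP-D3(BJ)/def2-SVP. From B3LYP-D3(BJ)/def2-SVP to ωB97M-V/def2-TZVP this step's barrier goes from 99.0 kcal/mol to 98.2 kcal/mol: by -0.8 kcal/mol. Its class, 101 steps computed alike, has a median of -0.3 kcal/mol for that change, with eight of ten from -3.8 kcal/mol to +4.2 kcal/mol: this step lies inside that span. The class's median move, -0.3 kcal/mol, is small: what counts on a next step of this class computed alike is the allowance: the barrier at B3LYP-D3(BJ)/def2-SVP with the median added came within 4.5 kcal/mol of the barrier at ωB97M-V/def2-TZVP in eight of ten or more of these steps. Two distances for this step: 0.8 kcal/mol between its barriers at B3LYP-D3(BJ)/def2-SVP and at ωB97M-V/def2-TZVP as they stand, 0.5 kcal/mol once the median is added (98.7 kcal/mol): the latter is within the allowance. This step is one of the 101 steps counted.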